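Let us put on the board what the forecaster could see, and what not. It saw the reactant `C=[C:3]=[N+:2]=[C-:6][NH:5][C:8](=O)O`, the product `C=[C:3]([N:2]=[C:6]=[NH:5])[C:8](=O)O`, and the list of bonds that change. It saw no number of any calculation.

We read the drawings ourselves. In the reactant the carboxyl carbon C8 is bonded to N5, and N5 is bonded to C6, which carries the formal negative charge. C6 is bonded to N2, which carries the formal positive charge, and N2 is bonded to C3. In the product both formal charges are gone. C8-C3 forms and C8-N5 breaks. The five atoms C8, N5, C6, N2 and C3 make up the ring of reacting atoms at the transition state.

Now the reasoning from the structures alone. The forecaster reasoned that a charge-separated reactant should lie high in energy and that a neutral product should lie much lower. It thought that the oxygen substituents would make the migrating carbon electrophilic, and it thought that this would help the approach of the cumulated system. The forecaster mistakenly judged the receiving carbon to be the least nucleophilic site of that system (as one end of a nitrile ylide, C3 in fact has some carbanion character), and it thought that the amide-like bond to nitrogen would resist breaking. It reasoned that a five-membered cyclic arrangement should be geometrically comfortable, and it expected the driving force to pull the barrier down. On the geometry, the forecaster expected both partial bonds to be long. It expected the forming bond to be the longer of the two, since in the forecaster's view that bond would begin from nothing while the other would be only partly stretched. The forecaster thought that the amount of bond reorganisation would keep the transition state central.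

Then we turn to the calculation, and to whose numbers are whose.

The RGD1 data set reports no path followed from this saddle point at a DFT level; it assigned the saddle point to this reaction with a trained classifier. The saddle point and the energies are the set's: electronic energies at B3LYP-D3/TZVP in the gas phase, each side as the set optimised it. Ours, at B3LYP-D3(BJ)/def2-SVP on the set's geometries, are the bond orders (Wiberg, IAO basis) and the IAO charges.

We look at the migrating carbon between its two neighbours. The calculation gives 2.01 Å for C8-C3 and 1.73 Å for C8-N5 at the transition state. In terms of bonding it gives a bond order of 0.44 for C8-C3 and a bond order of 0.58 for C8-N5. On how far each has come: C8-C3 has made 47% of its change in bond order, and C8-N5 has made 43% of its change in bond order. For the pair as a whole, on average the two forming and breaking bonds stand at 45% of their change in bond order. The other three ring bonds can be read in the same picture, where the calculation gives a bond order of 1.67 for N5-C6, a bond order of 1.68 for N2-C6 and a bond order of 1.35 for C3-N2. The charges it gives there are 0.48 e on C8 and -0.29 e on N5.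

Now the energies. The calculation gives a 50.3 kcal/mol barrier above the reactant. Between the two sides it gives a reaction energy that comes to -34.6 kcal/mol. For the way back it gives an 84.9 kcal/mol reverse barrier above the product.

We go through the items one at a time. On the new carbon-carbon contact: the blind forecast of 2.05 Å for C8-C3 at the transition state was 0.04 Å too long, which counts as a hit. On the bond to nitrogen: the forecast of 1.85 Å for C8-N5 was 0.12 Å too long, which counts as a hit. On the position of the saddle point: the blind forecast that the transition state would be central holds: the transition state is central. On the height: the blind forecast of 28.0 kcal/mol for the barrier was 22.3 kcal/mol too low.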